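Which atoms change partners in this allylic amine oxide, and what does each side of the step look like?

Begin with the groups on the reacting atoms, in the reaction as drawn: `CC(C)(C)[C@H:6]([CH:4]=[CH2:9])[N+:1](C)(C)[O-:8]>>CC(C)(C)/[CH:6]=[CH:4]\[CH2:9][O:8][N:1](C)C`.

As drawn, from left to right, this step is a [2,3]-Meisenheimer rearrangement of an allylic amine oxide.

On the left, N1 carries two methyl groups, O8 and C6, and it bears a positive formal charge, while O8 bears the negative one. C6 is drawn as a stereocentre and holds a hydrogen, a tert-butyl group and the vinyl group. The inner carbon of that vinyl group is C4, and its terminal methylene carbon is C9.

On the right stands a neutral open chain with no formal charges. N1 carries its two methyl groups and is bonded to O8, and O8 links N1 to the methylene carbon C9. C9 is joined to C4, and a double bond joins C4 to C6, which holds the tert-butyl group. That group and C9 stand cis across the double bond as drawn.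

The new bond is C9-O8, which forms between the oxygen and the vinyl terminus. C6-N1 breaks, and the nitrogen is parted from the carbon that bears the tert-butyl group. Between the carbons, C9-C4 drops to a single bond and C4-C6 rises to a double bond.

Both levels are run on one set of geometries, from B3LYP-D3(BJ)/def2-SVP; the energies are electronic, in the gas phase; a reaction energy is the difference between the reactant and the product, each at its lowest located minimum. At B3LYP-D3(BJ)/def2-SVP this step's reaction energy is -19.0 kcal/mol; at B3LYP-D3(BJ)/def2-TZVP it is -16.5 kcal/mol; the shift is +2.5 kcal/mol. Over 91 counted steps of this class, the same change of level shifts the reaction energy by +3.5 kcal/mol in the median, by +2.6 kcal/mol to +4.5 kcal/mol in eight of ten; this step, one of those counted, lies under that span. With a further step of this class in hand, add 3.5 kcal/mol to its reaction energy at B3LYP-D3(BJ)/def2-SVP to estimate the one at B3LYP-D3(BJ)/def2-TZVP, give or take 1.0 kcal/mol, as far as that span reaches from the median; what the margin covers is the shift's spread among the counted steps, not the error of either level. Worked on this step, -19.0 kcal/mol plus 3.5 kcal/mol makes -15.5 kcal/mol; at B3LYP-D3(BJ)/def2-TZVP the calculation gives -16.5 kcal/mol; the difference, 1.0 kcal/mol, is inside the margin; the rule aside, 2.5 kcal/mol separates the value at B3LYP-D3(BJ)/def2-SVP from the value at B3LYP-D3(BJ)/def2-TZVP; a step beyond the span's end nearer the median can still lie inside the margin, which is the span's longer side.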